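In `O=c1o[cH:5][c:1](C(F)(F)F)[cH:9][cH:4]1.C1CC1[C:7]#[CH:3]>>O=C1O[C@@H:5]2[C:1](C(F)(F)F)=[CH:9][C@H:4]1[CH:3]=[C:7]2C1CC1`, the bonds that have to be made are C4-C3 and C5-C7. As drawn, from left to right, this step is a Diels-Alder reaction of a 2-pyrone with an alkyne. The pyrone `O=c1[cH:4][cH:9][c:1](C(F)(F)F)[cH:5]o1` is a six-membered ring of five carbon atoms and one oxygen atom, with a carbonyl group next to that oxygen and a trifluoromethyl group on one ring carbon. The alkyne `[CH:3]#[C:7]C1CC1` has a hydrogen at one end of its triple bond and a cyclopropyl group at the other. C4 is a ring carbon with one hydrogen, bonded to the carbonyl carbon, and C3 is the alkyne carbon with the hydrogen; the new bond C4-C3 joins them. C5 carries one hydrogen and is bonded to the ring oxygen, and C7 bears the cyclopropyl group; C5-C7 is the other new bond. No bond breaks as drawn. C1-C5 drops to a single bond and C4-C9 drops to a single bond. C9-C1 rises to a double bond. C3-C7 drops to a double bond. The product `O=C1O[C@H:5]2[C:7](C3CC3)=[CH:3][C@@H:4]1[CH:9]=[C:1]2C(F)(F)F` is a bridged bicyclic lactone with C4 and C5 as its bridgeheads, each with one hydrogen. Three bridges link these two atoms: C1 and C9, C7 and C3, and the ring oxygen with the carbonyl carbon. The trifluoromethyl group stands on C1 and the cyclopropyl group on C7, and both of these alkene carbons are bonded to C5. Only the level of the energy changes: the geometries are those of B3LYP-D3(BJ)/def2-SVP; by reaction energy is meant the difference between the separate, relaxed molecules of the two sides; the comparison is of electronic energies in the gas phase. This step's reaction energy is -38.6 kcal/mol at B3LYP-D3(BJ)/def2-SVP and -31.8 kcal/mol at B3LYP-D3(BJ)/def2-TZVP; that is a shift of +6.8 kcal/mol. For this class (389 counted steps), the median shift is +7.0 kcal/mol, with eight of ten between +6.3 kcal/mol and +8.0 kcal/mol; among those counted, this step lies inside that span. For a further step of this class, the estimate of the reaction energy at B3LYP-D3(BJ)/def2-TZVP is the value at B3LYP-D3(BJ)/def2-SVP plus 7.0 kcal/mol, give or take 1.0 kcal/mol, as far as that span reaches from the median; the margin is on the shift between the two levels alone, not on how accurate either level is. Applied to this step, the rule turns -38.6 kcal/mol into -31.6 kcal/mol (plus 7.0 kcal/mol); the value computed at B3LYP-D3(BJ)/def2-TZVP is -31.8 kcal/mol; 0.2 kcal/mol apart, inside the margin. B3LYP-D3(BJ)/def2-TZVP puts this step's reaction energy too high: on the same geometries ωB97M-V/def2-TZVP gives -40.6 kcal/mol.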